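How high is the barrier in `CC(C)/[CH:7]=[S+:4]/[O-:9].Fc1ccccc1[CH:6]=[CH2:3]>>CC(C)[C@@H:7]1[S:4][O:9][CH2:3][C@@H:6]1c1ccccc1F`, and what does the transition state look like?

The forecaster pictured the sulfine as a three-atom dipole and the alkene as a two-atom component. As drawn, from left to right, this step is a 1,3-dipolar cycloaddition of a sulfine (a thiocarbonyl oxide) to an alkene. Partner A is `CC(C)/[CH:7]=[S+:4]/[O-:9]`, which bears S4, C7 and O9, and partner B is `[CH2:3]=[CH:6]c1ccccc1F`, which bears C3 and C6. Let us read the drawing carefully. Two new bonds appear, C7-C6 and O9-C3, and the product carries a five-membered ring with S4 bonded to O9. C7-S4 drops to a single bond, and C6-C3 drops to a single bond. C7 bears the isopropyl group, and C6 bears the fluorophenyl ring.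

The forecaster reasoned that the dipole was only modestly polarized and that the alkene carried no strong activating group. It expected a barrier in the middle of the range for an alkene of this kind. The forecaster assumed that dispersion in the endo arrangement would lower that barrier a little. The forecaster judged C7 the more reactive terminus. C7-C6 was therefore expected to be the shorter of the two forming bonds at the transition state. The benzylic position of C6 should keep the difference between them from becoming large. Both distances should stay beyond the final bond lengths, with both bonds clearly engaged. The forecaster argued that the reaction would release energy while the dipole would give up its stabilization only gradually. The forecaster concluded that the transition state would be central.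

Now we go to the calculation and begin with the geometry. The saddle point on this path has a single imaginary frequency of 442i cm-1, and along the path the bonds change in one stage. Let us measure the two new bonds there, one at a time. The optimised structure has C7-C6 at 2.31 Å at the transition state. The forecast of 2.20 Å for C7-C6 is 0.11 Å shorter than the calculated value and counts as a hit. The carbon-oxygen contact shows O9-C3 at 1.99 Å. The forecast of 2.32 Å for O9-C3 is 0.33 Å longer than the calculated value. The forecast that C7-C6 would be the shorter of the two forming bonds does not hold. For scale, look at the finished ring, with C7-C6 at 1.56 Å at the product end of the path and O9-C3 at 1.42 Å.

Now the energies, which need a convention. The level is PBE0-D3(BJ)/def2-TZVP//B3LYP-D3(BJ)/def2-SVP in the gas phase and the energies are given in electronic energy with zero-point energy, unless something else is named; a barrier is counted from the complex of the two partners. Start with the effort of bending each partner into its saddle-point shape. The electronic distortion energy of partner A at B3LYP-D3(BJ)/def2-SVP in the gas phase, 13.7 kcal/mol, is larger than that of partner B, 7.9 kcal/mol. Against that effort stands an electronic interaction energy of -17.4 kcal/mol between the two distorted partners at the transition state at B3LYP-D3(BJ)/def2-SVP in the gas phase. The 13.7 kcal/mol of electronic energy to distort partner A, the 7.9 kcal/mol of electronic energy to distort partner B and the electronic interaction energy of -17.4 kcal/mol between them add up to the barrier of 4.2 kcal/mol in electronic energy above the separated molecules at B3LYP-D3(BJ)/def2-SVP in the gas phase. Our reference is the complex, and the climb from there comes out as a barrier of 20.5 kcal/mol in electronic energy with zero-point energy above the complex of the two partners at PBE0-D3(BJ)/def2-TZVP//B3LYP-D3(BJ)/def2-SVP in the gas phase. The blind forecast of 16.0 kcal/mol for the barrier in electronic energy with zero-point energy above the complex of the two partners at PBE0-D3(BJ)/def2-TZVP//B3LYP-D3(BJ)/def2-SVP in the gas phase lies 4.5 kcal/mol under the calculated value. The whole path, end to end, has a -19.3 kcal/mol reaction energy in electronic energy with zero-point energy between the minima at the two ends of the path at PBE0-D3(BJ)/def2-TZVP//B3LYP-D3(BJ)/def2-SVP in the gas phase.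

Which pair of frontier orbitals lies closer? The gap from the HOMO of partner A to the LUMO of partner B at B3LYP-D3(BJ)/def2-SVP, 5.3 eV, is larger than the gap from the HOMO of partner B to the LUMO of partner A at B3LYP-D3(BJ)/def2-SVP, 4.5 eV.

Two more measures remain. The charges are IAO charges and the bond orders are of Wiberg's kind, in the IAO basis, at B3LYP-D3(BJ)/def2-SVP. Partner A has taken up 0.04 e of charge at the transition state, and partner B has given up 0.04 e of charge at the transition state. The forming bonds have a C7-C6 bond order of 0.33 at the transition state and an O9-C3 bond order of 0.42. Among the bonds that give up order, the same structure has a C7-S4 bond order of 1.33, a C6-C3 bond order of 1.44 and an S4-O9 bond order of 1.10. C7-C6 stands at 34% of its change in bond order, and O9-C3 stands at 43% of its change in bond order. The two forming bonds have made 39% of their change in bond order on average. On the overall look of the saddle point, the blind forecast that the transition state would be central does not hold: this is an early transition state.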